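`O=[c:5]1[o:6][c:7](-c2ccc(Cl)o2)[n:4][s:8]1`

Note to self, start with the groups on the reacting atoms: C7 carries a chlorofuran ring and C5 a carbonyl oxygen outside its ring, in the step `O=[c:5]1[o:6][c:7](-c2ccc(Cl)o2)[n:4][s:8]1>>O=[C:5]=[O:6].Clc1ccc([C:7]#[N+:4][S-:8])o1`. As drawn, from left to right, this step is a loss of carbon dioxide from a 1,3,4-oxathiazol-2-one to a nitrile sulfide. Both rings of the reactant have five members. In the oxathiazolone ring, C5 is bound to O6 and S8, and C7 is bound to O6 and N4, with N4 bound to S8. The substituent on C7 is attached through a furan carbon that stands next to the furan oxygen; the other carbon next to that oxygen bears the chlorine. Two bonds break: C7-O6 and S8-C5. No bond forms between atoms that are unbonded in the reactant. C5-O6 rises to a double bond, and that gives carbon dioxide, with C5 double-bonded to O6 and to the carbonyl oxygen. The other product is the nitrile sulfide, an open chain: the furan ring on C7, a triple bond from C7 to N4, then S8 as a terminal atom bound to N4 alone. As drawn, N4 bears a formal plus charge and S8 a formal minus charge; the reactant and carbon dioxide bear no formal charges. One set of geometries, optimised at B3LYP-D3(BJ)/def2-SVP, serves both levels; the energies are electronic, in the gas phase; reaction energies are differences between the separate, relaxed molecules of the two sides. The reaction energy of this step is 8.7 kcal/mol at B3LYP/def2-SVP, 13.2 kcal/mol at B3LYP-D3(BJ)/def2-SVP; the shift is +4.5 kcal/mol. Over 261 counted steps of this class, the same change of level shifts the reaction energy by +4.8 kcal/mol in the median, by +4.5 kcal/mol to +5.3 kcal/mol in eight of ten; among those counted, this step lies at the lower end of that span. For a further step of this class, the class's rule gives that step's reaction energy at B3LYP-D3(BJ)/def2-SVP as the one at B3LYP/def2-SVP plus 4.8 kcal/mol, usually to within 0.5 kcal/mol, as far as that span reaches from the median; the margin is on the shift between the two levels alone, not on how accurate either level is. Applied to this step, the rule turns 8.7 kcal/mol into 13.5 kcal/mol (plus 4.8 kcal/mol); the value computed at B3LYP-D3(BJ)/def2-SVP is 13.2 kcal/mol; the two values lie 0.3 kcal/mol apart, inside the margin.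

How often such an estimate holds was counted on some computed cases of the class; for further cases it may hold less often.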